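The single change sits in the small partner. `[CH2:7]=[CH:2]C` carries a methyl group on C2, `C=COC` carries a methoxy group on the same carbon, and both meet the same molecule, `CC(=O)c1cccc(C#[N+][S-])c1`. The reaction of the methyl member is `CC(=O)c1cccc([C:1]#[N+:3][S-:6])c1.C[CH:2]=[CH2:7]>>CC(=O)c1cccc([C:1]2=[N:3][S:6][CH2:7][C@H:2]2C)c1`, and the methoxy member runs the same way. Both products hold a ring of five atoms.

C2 is one of the reacting atoms: C1-C2 forms, S6-C7 forms at the other carbon, C2-C7 drops to a single bond, and C1-N3 drops from a triple to a double bond. The varied group therefore stands directly on an atom that gains a bond. What does the swap of one group for the other do to the barrier? Which bond at the transition state answers to the swap, and which atoms carry a different charge?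

Now the barriers, and their convention: unless something else is named, an energy here is an electronic energy at ωB97M-V/def2-TZVP on geometries from B3LYP-D3(BJ)/def2-SVP in the gas phase, and a barrier is counted from the separated molecules. For this one swap of groups, going from the methoxy member to the methyl member lowers the barrier in electronic energy above the separated molecules at ωB97M-V/def2-TZVP//B3LYP-D3(BJ)/def2-SVP in the gas phase by 2.1 kcal/mol, from 12.3 kcal/mol to 10.2 kcal/mol. The calculation holds a second pair of barriers as well: the barrier in electronic energy above the separated molecules at B3LYP-D3(BJ)/def2-SVP in the gas phase for the methoxy member, 7.1 kcal/mol, is higher than that for the methyl member, 5.9 kcal/mol.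

Where does each step end, once the ring has closed? In the calculation, the reaction energy in electronic energy between the separate, relaxed molecules of the two sides at ωB97M-V/def2-TZVP//B3LYP-D3(BJ)/def2-SVP in the gas phase for the methoxy member, -48.6 kcal/mol, is higher than that for the methyl member, -53.3 kcal/mol.

Now the two transition states, taken bond by bond. Bond orders are Wiberg bond orders in the IAO basis and charges are IAO charges, at B3LYP-D3(BJ)/def2-SVP. The transition state is early in both members.

The varied group stands on C2. The bond to ask about next is C1-C2, the new bond at that very carbon. How far has it come at each saddle point? The share of its change in bond order that C1-C2 has made at the transition state of the methyl member, 28%, is smaller than that at the transition state of the methoxy member, 34%.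

What of S6-C7, the other new bond, at the carbon that bears only hydrogens, and of the charges on C1 and S6? The two members are about the same in the share of its change in bond order that S6-C7 has made, the charge on C1 and the charge on S6, all at the transition state.

That leaves the two carbons of the old double bond. Which charge sits on C2, the carbon with the group? At that carbon, the charge on C2 at the transition state of the methoxy member, 0.04 e, is more positive than that at the transition state of the methyl member, -0.15 e. And on C7, at the other end of the same bond? There, the charge on C7 at the transition state of the methyl member, -0.28 e, is more positive than that at the transition state of the methoxy member, -0.34 e.

Does the charge on C7 go along with the barrier in this pair?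

In this pair the lower barrier in electronic energy above the separated molecules at ωB97M-V/def2-TZVP//B3LYP-D3(BJ)/def2-SVP in the gas phase goes with the less negative charge on C7 at the transition state.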